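Problem. Consider the step `[H]/N=[CH:2]/[O:8][C:1](=O)[NH2:9]>>O=[C:1]=[O:8].[H]/N=[CH:2]\[NH2:9]`, in which one molecule gives two. How high is the barrier, and which of the bonds C2-O8 and N9-C2 is further along at the transition state? The convention is this: what follows is electronic energy at B3LYP-D3/TZVP in the gas phase wherever nothing else is named, with each barrier counted from the reactant as the data set optimised it on its own. The energies are the RGD1 data set's own, at B3LYP-D3/TZVP; the set assigned the saddle point to this reaction with a trained classifier and reports no path followed from it at a DFT level; bond orders and charges are ours, at B3LYP-D3(BJ)/def2-SVP on the data set's geometries.

Solution. What has to be known at the start is which bonds change, and that can be read off the drawn structures. In the reactant, O8 joins C2 and C1, and C1 also bears the amino nitrogen N9. In the products, N9 sits on C2, while C1 and O8 belong to carbon dioxide. So N9-C2 forms, C2-O8 breaks and C1-N9 breaks. The four atoms C1, N9, C2 and O8 make up a ring of four at the saddle point.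

What would one guess without a computer? The forecaster reasoned that a ring of four atoms should cost a good deal of energy. It thought that the pull of carbon dioxide and the pairing of a nitrogen lone pair with an imine carbon should moderate that cost. The forecaster pictured both breaking bonds as clearly stretched, and it expected C2-O8 to be the longer of the two.

How high, then, is the climb? The calculation gives a barrier of 48.6 kcal/mol in electronic energy at B3LYP-D3/TZVP in the gas phase (above the reactant as the data set optimised it on its own). On that number, the blind forecast of 35.0 kcal/mol for the barrier in electronic energy at B3LYP-D3/TZVP in the gas phase (above the reactant as the data set optimised it on its own) came out 13.6 kcal/mol too low.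

What does the step release? The calculation gives a reaction energy of -7.2 kcal/mol in electronic energy at B3LYP-D3/TZVP in the gas phase (between the molecules of the two sides, each as the data set optimised it on its own). For the way back it gives a reverse barrier of 55.7 kcal/mol in electronic energy at B3LYP-D3/TZVP in the gas phase (above the separate products, each as the data set optimised it on its own).

Where do the atoms of the ring stand at the saddle point? The geometry shows N9-C2 at 1.84 Å and C2-O8 at 1.85 Å and C1-N9 at 1.53 Å at the transition state. For the carbon-oxygen bond, the forecast of 1.95 Å for C2-O8 came out 0.10 Å too long, which counts as a hit. For the carbon-nitrogen bond that breaks, the forecast of 1.85 Å for C1-N9 came out 0.32 Å too long.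

Distances alone do not say how far a bond has changed, and a second yardstick is needed: by bond order is meant the Wiberg bond order in the IAO basis, by charge the IAO charge, at B3LYP-D3(BJ)/def2-SVP on the data set's geometries. The calculation gives a bond order of 0.50 for N9-C2 at the transition state and a bond order of 0.41 for C2-O8. Between the two breaking bonds, the bond order of C1-N9 at the transition state, 0.81, is larger than that of C2-O8, 0.41. The bond that stays, C1-O8, has a bond order of 1.33 for C1-O8 at the transition state.

How much of its own change has each bond made? For the bond that forms, N9-C2 has made 42% of its change in bond order. For the two that break, C2-O8 has made 62% of its change in bond order, and C1-N9 has made 35% of its change in bond order. That answers the second question of the problem: C2-O8 is further along than N9-C2 at the transition state. Likewise, C2-O8 is further along than C1-N9 at the transition state.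

Where does the saddle point lie between the two sides? By the calculation, on average the three forming and breaking bonds stand at 47% of their change in bond order at the transition state, and the transition state is central. How evenly the three bonds share the change is put by a synchronicity of 0.83 at the transition state.

Does charge build up in the ring? The calculation finds a charge of -0.45 e on O8 at the transition state and a charge of 0.22 e on C2. On the other two ring atoms it finds a charge of 0.58 e on C1 and a charge of -0.43 e on N9.

In short: a barrier of 48.6 kcal/mol in electronic energy at B3LYP-D3/TZVP in the gas phase (above the reactant as the data set optimised it on its own); C2-O8 further along than N9-C2 at the transition state.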